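`CO[C:2]1=[CH:4][CH:1]=[CH:6]C1.C[CH:9]=[O:3]`

Let us start with the bonds. C6-C9 forms and C2-O3 forms, and these are the only two new bonds in the step. Inside the five-membered ring of `CO[C:2]1=[CH:4][CH:1]=[CH:6]C1`, C6-C1 drops to a single bond, C4-C2 drops to a single bond, and C1-C4 rises to a double bond. In `C[CH:9]=[O:3]`, C9-O3 drops to a single bond. The reacting atoms form a ring of six atoms at the transition state, in the exo arrangement, and we end at the bicyclic `CO[C@@:2]12C[C@@H:6]([CH:1]=[CH:4]1)[C@H:9](C)[O:3]2`.

Now we ask how high the saddle point lies. Before we write anything down we have to ask back: in which kind of energy, and counted from where? We fix a convention for the board: unless something else is named, an energy here is an electronic energy at ωB97M-V/def2-TZVP on geometries from B3LYP-D3(BJ)/def2-SVP in the gas phase, and a barrier is counted from the separated molecules.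

In that convention the calculation gives a 16.6 kcal/mol barrier in electronic energy above the separated molecules at ωB97M-V/def2-TZVP//B3LYP-D3(BJ)/def2-SVP in the gas phase. What happens as we walk through the kinds of energy? With the vibrational ground level included we have a 19.0 kcal/mol barrier in electronic energy with zero-point energy above the separated molecules at ωB97M-V/def2-TZVP//B3LYP-D3(BJ)/def2-SVP in the gas phase. The thermal step takes us to an 18.0 kcal/mol barrier in enthalpy above the separated molecules at ωB97M-V/def2-TZVP//B3LYP-D3(BJ)/def2-SVP in the gas phase.

The free energy of activation is the free energy of the transition state minus that of the chosen starting point, the quantity that enters a rate expression. For our saddle point we find a 32.0 kcal/mol barrier in free energy (harmonic, 1 atm) above the separated molecules at ωB97M-V/def2-TZVP//B3LYP-D3(BJ)/def2-SVP in the gas phase. How do the soft vibrations matter? Treating them differently leads to a 32.2 kcal/mol barrier in free energy (low modes after Grimme, 1 atm) above the separated molecules at ωB97M-V/def2-TZVP//B3LYP-D3(BJ)/def2-SVP in the gas phase. And the standard state? Changing it, we write a 30.1 kcal/mol barrier in free energy (harmonic, 1 M) above the separated molecules at ωB97M-V/def2-TZVP//B3LYP-D3(BJ)/def2-SVP in the gas phase, and with both changes made the entry is a 30.3 kcal/mol barrier in free energy (low modes after Grimme, 1 M) above the separated molecules at ωB97M-V/def2-TZVP//B3LYP-D3(BJ)/def2-SVP in the gas phase.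

From where else can we begin the count? Once the two partners have come together, the same saddle point means a 20.9 kcal/mol barrier in electronic energy above the complex of the two partners at ωB97M-V/def2-TZVP//B3LYP-D3(BJ)/def2-SVP in the gas phase. The corresponding entry on our board is a 25.9 kcal/mol barrier in free energy (harmonic, 1 atm) above the complex of the two partners at ωB97M-V/def2-TZVP//B3LYP-D3(BJ)/def2-SVP in the gas phase.

How far apart do the two zeros lie at the level of the geometries? There, counted from the complex of the two partners the barrier in electronic energy at B3LYP-D3(BJ)/def2-SVP in the gas phase is 5.9 kcal/mol higher than counted from the separated molecules. The depth of the complex is no sharp number here: in a double-zeta basis close partners borrow each other's basis functions, and that lowers both the complex and the transition state by a few kcal/mol against the separated molecules.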